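For the reaction `c1csc(/[CH:4]=[CH:7]/[CH:1]=[CH2:3])c1.N#C/[CH:8]=[CH:2]/C#N>>N#C[C@@H:8]1[CH2:3][CH:1]=[CH:7][C@@H:4](c2cccs2)[C@H:2]1C#N`, how high is the barrier and what does the transition state look like?

The forecaster reasoned that the two new bonds need not form to the same extent. As drawn, from left to right, this step is a Diels-Alder reaction. Partner A is `[CH2:3]=[CH:1]/[CH:7]=[CH:4]/c1cccs1`, which bears C1, C3, C4 and C7, and partner B is `N#C/[CH:8]=[CH:2]/C#N`, which bears C2 and C8.

The structures show what has to change. Two bonds form, C3-C8 and C4-C2. C1-C7 rises to a double bond, C3-C1 drops to a single bond, C7-C4 drops to a single bond and C8-C2 drops to a single bond. The new ring runs through C8, C3, C1, C7, C4 and C2, and it has six members. The thiophene ring stays on C4, and C3 is a bare methylene end. C8 and C2 each keep their cyano group.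

From these structures one would expect the difference between the two bonds to come from partner A, since partner B carries one cyano group on each alkene carbon. The forecaster reasoned that C3 would be open to approach and would carry the shorter forming bond. The ring on C4 should hinder the approach there and should stabilize any positive or radical character, so C4-C2 was expected to be the longer bond. The forecaster judged that the frontier-orbital gap between the partners would be narrow. It reasoned that the cyano groups would make partner B very receptive, and that the partial loss of conjugation into the thiophene ring would cost something. The forecaster concluded that the cyano groups would be the stronger effect on the barrier. The forecaster inferred that the transition state should be early because the forming bonds would still be long.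

The saddle point in the calculation shows a single imaginary frequency of 439i cm-1. The path has a single stage. At this saddle point the optimised structure has C3-C8 measuring 2.10 Å at the transition state. The forecast of 2.15 Å for C3-C8 was 0.05 Å too long, which counts as a hit. The thienyl-bearing end of the chain has C4-C2 measuring 2.39 Å. On this distance, the forecast of 2.42 Å for C4-C2 was 0.03 Å too long, which counts as a hit. The path ends with C3-C8 measuring 1.54 Å at the product end of the path and C4-C2 measuring 1.56 Å.

How far have the bonds come at the saddle point? Charges are IAO charges and bond orders are Wiberg bond orders in the IAO basis, at B3LYP-D3(BJ)/def2-SVP. The two forming bonds carry a bond order of 0.45 for C3-C8 at the transition state and a bond order of 0.27 for C4-C2. Inside the chain stand a bond order of 1.45 for C1-C7, a bond order of 1.40 for C3-C1 and a bond order of 1.39 for C7-C4. The alkene unit has a bond order of 1.34 for C8-C2. The two forming bonds have made 36% of their change in bond order on average. The blind forecast that the transition state would be early holds: the saddle point is early. Charge moves between the partners as well: partner A has given up 0.22 e of charge at the transition state.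

Now the energy. What follows is electronic energy at ωB97M-V/def2-TZVP on geometries from B3LYP-D3(BJ)/def2-SVP in the gas phase, with each barrier counted from the separated molecules, wherever nothing else is named. Reaching the saddle point demands 19.8 kcal/mol of electronic energy to distort partner A into its transition-state shape at B3LYP-D3(BJ)/def2-SVP in the gas phase. It also demands 12.5 kcal/mol of electronic energy to distort partner B into its transition-state shape at B3LYP-D3(BJ)/def2-SVP in the gas phase. Set against these costs stands an electronic interaction energy of -23.4 kcal/mol between the two distorted partners at the transition state at B3LYP-D3(BJ)/def2-SVP in the gas phase. The whole step comes out with a reaction energy of -43.8 kcal/mol in electronic energy between the separate, relaxed molecules of the two sides at ωB97M-V/def2-TZVP//B3LYP-D3(BJ)/def2-SVP in the gas phase. For the height of the barrier, with the saddle point and the minima on both sides kept as optimised at B3LYP-D3(BJ)/def2-SVP, the barrier in electronic energy above the separated molecules in the gas phase comes to 9.0 kcal/mol at B3LYP-D3(BJ)/def2-SVP, 8.3 kcal/mol at B3LYP-D3(BJ)/6-31G(d), 14.3 kcal/mol at M06-2X/def2-TZVP, 14.3 kcal/mol at ωB97X-D/6-311+G(d,p) and 14.8 kcal/mol at ωB97M-V/def2-TZVP. The blind forecast of 16.0 kcal/mol for the barrier in electronic energy above the separated molecules at ωB97M-V/def2-TZVP//B3LYP-D3(BJ)/def2-SVP in the gas phase was 1.2 kcal/mol too high, which counts as a hit.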